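The step as drawn is `C[C:9](=[CH2:5])[CH2:3][B-:2](C)(C)[N+:8](C)=[CH2:1]>>C[C:9]([CH2:5][CH2:1][N:8](C)[B:2](C)C)=[CH2:3]`. B2 carries a negative formal charge, two methyl groups and the methylene C3. C3 is bonded to C9, which bears a methyl group and a double bond to the methylene end C5. The remaining bond of B2 goes to N8, which has a positive formal charge, one methyl group and a double bond to the methylene C1.

Which bonds have to change? C5-C1 forms and C3-B2 breaks. In the same step C9-C3 rises to a double bond, C5-C9 drops to a single bond and N8-C1 drops to a single bond. The product side shows no formal charge on B2 or N8. As drawn, from left to right, this step is a transfer of the allyl group from boron to the imine carbon within the adduct of an allylborane with an imine, over a ring of six, giving an aminoborane. In the optimised saddle point the reacting atoms form a ring of six atoms, a chair.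

How high is the pass between these two ends, and what does its number rest on? A barrier means nothing until its terms are named. The setting, unless another is named: electronic energy, ωB97M-V/def2-TZVP//B3LYP-D3(BJ)/def2-SVP, the gas phase, with a barrier measured from the reactant at its lowest located minimum. For this saddle point the calculation finds a barrier of 5.5 kcal/mol in electronic energy above the reactant at its lowest located minimum at ωB97M-V/def2-TZVP//B3LYP-D3(BJ)/def2-SVP in the gas phase.

From where is that climb counted? The reactant is one molecule, so the count involves no pair of partners. The end of the path on the reactant side is a minimum as well, and it is a starting point of its own. The count from there comes to a barrier of 5.5 kcal/mol in electronic energy above the minimum at the reactant end of the path at ωB97M-V/def2-TZVP//B3LYP-D3(BJ)/def2-SVP in the gas phase.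

What becomes of the number when the structures stay and the method that evaluates them changes? One set of structures, the saddle point and the minima on both sides as optimised at B3LYP-D3(BJ)/def2-SVP, gives a barrier in electronic energy above the reactant at its lowest located minimum in the gas phase of 2.8 kcal/mol at B3LYP-D3(BJ)/def2-SVP, 1.5 kcal/mol at PBE0-D3(BJ)/def2-SVP, 2.3 kcal/mol at PBE0-D3(BJ)/def2-TZVP, 4.3 kcal/mol at ωB97X-D/def2-SVP and 5.5 kcal/mol at ωB97M-V/def2-TZVP. Each value can then be set beside the one from the method that optimised the geometries. Going from B3LYP-D3(BJ)/def2-SVP to PBE0-D3(BJ)/def2-SVP//B3LYP-D3(BJ)/def2-SVP, in electronic energy in the gas phase, lowers the barrier, counted from the reactant at its lowest located minimum, by 1.3 kcal/mol. Next, going from B3LYP-D3(BJ)/def2-SVP to PBE0-D3(BJ)/def2-TZVP//B3LYP-D3(BJ)/def2-SVP, in electronic energy in the gas phase, moves the barrier, counted from the reactant at its lowest located minimum, by 0.5 kcal/mol: the two values count as about the same. Then, going from B3LYP-D3(BJ)/def2-SVP to ωB97X-D/def2-SVP//B3LYP-D3(BJ)/def2-SVP, in electronic energy in the gas phase, raises the barrier, counted from the reactant at its lowest located minimum, by 1.5 kcal/mol.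

Where does the step lead? The end of the path is the aminoborane `[CH2:3]=[C:9](C)[CH2:5][CH2:1][N:8](C)[B:2](C)C`, with C3 a methylene end on a double bond to C9, and with C1 bonded to both C5 and N8. The path closes with a reaction energy of -27.4 kcal/mol in electronic energy between the minima at the two ends of the path at B3LYP-D3(BJ)/def2-SVP in the gas phase. The calculation ends on a reaction energy of -27.8 kcal/mol in electronic energy between the minima at the two ends of the path at ωB97M-V/def2-TZVP//B3LYP-D3(BJ)/def2-SVP in the gas phase.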